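`Clc1cccc([C:8]#[N+:5][O-:9])c1.CC(=O)[C:6]#[CH:2]`

Picture the ring of five atoms in which the bonds change: C8, N5, O9, C6 and C2. Here is the reaction as drawn, with those atoms labelled: `Clc1cccc([C:8]#[N+:5][O-:9])c1.CC(=O)[C:6]#[CH:2]>>CC(=O)[c:6]1[o:9][n:5][c:8](-c2cccc(Cl)c2)[cH:2]1`. The step drawn here, read from left to right, is a 1,3-dipolar cycloaddition of a nitrile oxide to an alkyne.

Take the left side with me, one molecule at a time. In the first molecule, C8 carries the chlorophenyl ring and is joined by a triple bond to N5. N5 in turn carries O9, and you can read the formal charges straight off the drawing: plus on N5, minus on O9. In the second molecule, C6 and C2 are the two alkyne carbons, joined by a triple bond. C6 bears the acetyl group and C2 bears a hydrogen atom.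

Now read the right side. The ring runs from C6 to O9, on to N5, on to C8, on to C2 and back to C6. The chlorophenyl ring has stayed on C8 and the acetyl group has stayed on C6. Compare the two sides and you can name the two new bonds yourself: C8-C2 forms and O9-C6 forms.

What remains open lies beyond the drawing, and we shall take it along the path, from the reactant end to the product end. For every number from here on, unless the sentence names something else, read every energy as electronic energy at B3LYP-D3(BJ)/def2-SVP in the gas phase and every barrier as measured from the complex of the two partners. In the same way, the bond orders are of Wiberg's kind, in the IAO basis and the charges are IAO charges. The path has a single stage.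

Where does the transition state lie? The transition state is reached at 23% of the stretch of the path in which the bonds change. How high does it stand? The calculation gives a barrier that comes to 16.8 kcal/mol above the complex of the two partners, in electronic energy at B3LYP-D3(BJ)/def2-SVP in the gas phase. Beside it stands a barrier that comes to 19.0 kcal/mol above the complex of the two partners, in electronic energy at ωB97M-V/def2-TZVP//B3LYP-D3(BJ)/def2-SVP in the gas phase. Is this transition state early or late? Early or late is judged here by the bond orders: on average the two forming bonds have come 19% of their way at the transition state (early under 40%, late over 60%), which makes it early; the place on the way, in per cent of the stretch, is a second measure.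

Now to the atoms. Put your finger on C8 and C2, then on O9 and C6, the pairs that the new bonds join. 23% of the way along the stretch of the path in which the bonds change, the electronic energy at B3LYP-D3(BJ)/def2-SVP in the gas phase lies 16.8 kcal/mol above the complex of the two partners; C8-C2 measures 2.16 Å (bond order 0.29), O9-C6 measures 2.45 Å (0.16). Stay with the same two pairs, C8-C2 and O9-C6, as you move along the path. 74% of the way along that stretch, the energy lies at -23.8 kcal/mol; C8-C2 measures 1.53 Å (bond order 1.05), O9-C6 measures 1.88 Å (0.72). The point at 74% of that stretch is not the path's end: its energy stands 52.0 kcal/mol above the minimum at the product end of the path. Over the step as a whole you get a reaction energy that comes to -75.8 kcal/mol between the minima at the two ends of the path, in electronic energy at B3LYP-D3(BJ)/def2-SVP in the gas phase.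

Do C8-C2 and O9-C6 change together, or one after the other? Along the path C8-C2 changes before O9-C6. At which places on the stretch does each bond reach its midpoint? C8-C2 is half changed at 40% of the stretch of the path in which the bonds change, and O9-C6 is half changed at 61% of that stretch.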